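What sits on the reacting atoms? In `C1CC1[N+:6](=[CH2:7])[O-:1]` the nitrogen N6 carries a cyclopropyl group, a three-membered carbon ring, and is also bonded to the oxygen O1 and to the methylene carbon C7, which bears two hydrogens. N6 has a formal positive charge and O1 a formal negative one. In `CCS(=O)(=O)[C:2]#[N:5]` the carbon C2 carries an ethylsulfonyl group and is triply bonded to the terminal nitrogen N5.

What do the two molecules give? The product side of the step is the single molecule `CCS(=O)(=O)[C:2]1=[N:5][CH2:7][N:6](C2CC2)[O:1]1`, which holds all the atoms of both partners.

The step drawn here, read from left to right, is a 1,3-dipolar cycloaddition of a nitrone to a nitrile.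

Which bonds are new? C7-N5 forms and O1-C2 forms. These two bonds close a ring of five atoms, which runs from O1 to C2, on to N5, to C7, to N6 and back to O1. C7 now stands between two nitrogens, and C2 stands between an oxygen and a nitrogen.

Which bonds are gone? C7-N6 drops to a single bond. N5-C2, a triple bond on the reactant side, is a double bond in the product. The formal charges on N6 and O1 are gone as well, and the product is drawn with none.

Both levels are run on one set of geometries, from B3LYP-D3(BJ)/def2-SVP; the comparison is of electronic energies in the gas phase; each reaction energy is taken between the separate, relaxed molecules of the two sides.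

At B3LYP-D3(BJ)/def2-SVP this step's reaction energy is -33.8 kcal/mol; at B3LYP-D3(BJ)/def2-TZVP it is -27.2 kcal/mol; the shift is +6.6 kcal/mol.

For this class (67 counted steps), the shift has its median at +7.3 kcal/mol; +6.0 kcal/mol to +8.2 kcal/mol holds eight of ten; this step is among those counted and lies inside that span.

For a further step of this class, the class's rule gives its reaction energy at B3LYP-D3(BJ)/def2-TZVP as the one at B3LYP-D3(BJ)/def2-SVP plus 7.3 kcal/mol; the margin is 1.3 kcal/mol (how far the span above reaches from its median); that margin is on the change of level alone.

This step by the rule: -33.8 kcal/mol plus 7.3 kcal/mol comes to -26.5 kcal/mol; the value computed at B3LYP-D3(BJ)/def2-TZVP is -27.2 kcal/mol; 0.7 kcal/mol apart, inside the margin.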